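`C[C:9]1=[C:1](F)[CH2:6][N:5]=[N:3][CH2:4]1>>C[C:9]([C:1](F)=[CH2:6])=[CH2:4].[N:5]#[N:3]`

`CC(C)(C)[C:1]1=[C:9](C)[CH2:4][N:3]=[N:5][CH2:6]1>>CC(C)(C)[C:1]([C:9](C)=[CH2:4])=[CH2:6].[N:5]#[N:3]`

The two reactions shown share their class: either one, taken from left to right as drawn, is a retro-Diels-Alder loss of dinitrogen from a 3,6-dihydropyridazine to a diene.

One swap on C1 is all that separates the drawings: the fluoro member carries a fluorine atom there, the tert-butyl member a tert-butyl group, and the labels match atom for atom. Left-hand side, each member: a single molecule, a six-membered ring that runs C1, C6, N5, N3, C4, C9 and back to C1, with double bonds at C1-C9 and N3-N5. Right-hand side, each member: two molecules, an open-chain diene with methylene ends at C6 and C4, plus dinitrogen made up of N3 and N5. Gone from the right-hand side are C6-N5 and C4-N3; those two bonds break, and the right-hand side has no ring. New there: C6-C1 rises to a double bond, and so does C9-C4. N3-N5 rises to a triple bond. C1-C9 drops to a single bond. Where the swapped group sits, left-hand side: directly on C1, an atom of the C1-C9 double bond, and next to C6, which holds the breaking C6-N5 bond. Right-hand side: still on C1, now an inner diene carbon, bonded to the methylene end C6 and to C9.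

A reaction energy is, for both members, the difference between the separate, relaxed molecules of the two sides, left-hand side subtracted from right-hand side; the same structures, those optimised at B3LYP-D3(BJ)/def2-SVP, are used at both levels; lower means more negative or less positive, and a lower member is named only where the two differ by more than 1.0 kcal/mol; the four reaction energies are electronic energies, computed for the gas phase.

Taken at B3LYP/def2-SVP, the reaction energy is -36.9 kcal/mol in the fluoro member's case and -33.7 kcal/mol in the tert-butyl member's; the difference comes to 3.2 kcal/mol, and the lower value belongs to the fluoro member.

The fluoro member's reaction energy at B3LYP-D3(BJ)/def2-SVP amounts to -33.4 kcal/mol, the tert-butyl member's to -30.1 kcal/mol, so that the fluoro member lies 3.3 kcal/mol lower.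

The difference, the tert-butyl member's reaction energy less the fluoro member's, is what a formal exchange would cost or give: the tert-butyl member's reaction forwards together with the fluoro member's backwards.

The shifts from B3LYP/def2-SVP to B3LYP-D3(BJ)/def2-SVP are +3.5 kcal/mol (the fluoro member) and +3.6 kcal/mol (the tert-butyl member); the difference was +3.2 kcal/mol and becomes +3.3 kcal/mol: a change of 0.1 kcal/mol.

For this class the count runs over 315 pairs, which draw on 253 reactions: this change of level shifts a reaction energy by 4.3 kcal/mol and the difference within a pair by 0.4 kcal/mol, median sizes; in eight pairs out of ten the difference changes by at most 0.9 kcal/mol; for the 237 pairs that can be ranked at B3LYP/def2-SVP, the ranking at B3LYP-D3(BJ)/def2-SVP is the same in 217, reversed in none and too close to call in 20; this pair was itself counted for the class.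

On a further pair from this class, the difference at B3LYP/def2-SVP serves as the estimate at B3LYP-D3(BJ)/def2-SVP, to within 0.9 kcal/mol eight times out of ten; the lower member stays the lower in 217 of 237 pairs that can be ranked; a difference changes by 0.4 kcal/mol in the median, a reaction energy on its own shifts by 4.3 kcal/mol: at least twice as much; whether either level is right in itself, these counts do not say.

For this pair the rule is off by 0.1 kcal/mol, a miss within the 0.9 kcal/mol that covers eight pairs in ten; at B3LYP/def2-SVP as at B3LYP-D3(BJ)/def2-SVP, the lower reaction energy belongs to the fluoro member.

How often such an estimate holds was counted on some computed cases of the class; for further cases it may hold less often.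

On the same geometries the more reliable ωB97M-V/def2-TZVP gives reaction energies of -38.9 kcal/mol for the fluoro member and -36.4 kcal/mol for the tert-butyl member.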